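Which bonds have to be made and broken in `C/[N:8]=[CH:9]/[N-:4][N+:2]#[C:3]c1cccnc1>>C[n:8]1[cH:9][n:4][n:2][c:3]1-c1cccnc1`, and what barrier does the calculation give for that change?

The step drawn here, read from left to right, is a ring closure of an N-imidoyl nitrile imine to a 4H-1,2,4-triazole. One bond has to be made, C3-N8, and no pair of bonded atoms is parted outright. The other changes alter the type of bond between atoms that stay joined. N4-C9 rises to a double bond. C9-N8 drops to a single bond. C3-N2 is a triple bond on the left of the arrow and a double bond on the right.

Now the reactant as drawn. It is an open chain of five atoms, running N8, C9, N4, N2, C3. N8 carries a methyl group and C9 carries a hydrogen. N4 has a formal negative charge and N2 a formal positive charge. C3 carries a pyridine ring, joined through the carbon next but one to the ring nitrogen. N8 and C3, the two ends of the chain, are the atoms that the new bond joins.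

The new C3-N8 bond closes a five-membered ring in a molecule with no formal charges: N8 now bears the methyl group, C9 and C3, and C3 bears the pyridine ring, N2 and N8.

Measured from the reactant at its lowest located minimum, the two barriers share one level, B3LYP-D3(BJ)/def2-SVP in the gas phase, which also gave geometries and harmonic frequencies; in this class one molecule passes through the saddle point. Zero-point energy is what a molecule's vibrations keep at absolute zero; a barrier takes in its change from starting point to saddle point. -0.4 kcal/mol: that is the correction of this step, whose barrier is 5.8 kcal/mol in electronic energy and 5.4 kcal/mol with zero-point energy. In the 33 steps counted for this class the median correction is -0.5 kcal/mol, four in five from -0.7 kcal/mol to -0.4 kcal/mol; this step's correction lies at the upper end of that range. For a further step of the class: its electronic barrier less 0.5 kcal/mol, margin 0.2 kcal/mol: enough in at least four of five counted steps. The rule's answer for this step is 5.3 kcal/mol, the calculated barrier 5.4 kcal/mol; they part by 0.1 kcal/mol: inside the margin.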